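Take the bonds to be made and broken in `C1CC1[NH2+:7][BH3-:3].CCC[N:4]=[CH2:1]>>C1CC1[NH:7][BH2:3].CCC[NH:4][CH3:1]`: H7-N4 and H3-C1 form, H7-N7 and B3-H3 break. The step drawn here, read from left to right, is a transfer of two hydrogens from an amine borane to an imine. Which molecule gives up the two hydrogens? It is `[BH3-:3][NH2+:7]C1CC1`, in which N7 bears a formal positive charge and B3 a formal negative charge. What is attached to those two atoms? N7 carries a three-membered carbon ring, B3, H7 and one further hydrogen; B3 carries H3 and two further hydrogens. And the partner? It is the imine `[CH2:1]=[N:4]CCC`, where C1 is a methylene end with two hydrogens and N4 bears a propyl chain. What happens between them? H7 passes from N7 to N4, H3 passes from B3 to C1, and C1-N4 drops to a single bond. One product is `CCC[NH:4][CH3:1]`, a neutral amine in which N4 carries the former H7 and C1 carries the former H3. The other is `[BH2:3][NH:7]C1CC1`, drawn with no formal charge on N7 or B3. Every barrier here is an electronic energy at B3LYP-D3(BJ)/def2-SVP; no structure was relaxed in a solvent model: each such model acts on the gas-phase geometries as they are; as its zero a barrier has the separated molecules. The barrier of this step is 4.2 kcal/mol in the gas phase, 8.0 kcal/mol in a conductor-like polarizable continuum model of toluene; the shift with the change of medium is +3.8 kcal/mol. Taking the 117 counted steps of the class together, the median shift of the barrier is +5.2 kcal/mol; eight of ten lie between +3.7 kcal/mol and +6.1 kcal/mol; this step, itself counted, lies within that span. When a further step of the class is taken up, the class's rule gives that step's barrier in the conductor-like model of toluene as the one in the gas phase plus 5.2 kcal/mol, plus or minus 1.5 kcal/mol, the span's greatest distance from the median; no error of a continuum model is in that margin, only the spread of the shift. On the present step 4.2 kcal/mol plus 5.2 kcal/mol comes out at 9.4 kcal/mol, beside 8.0 kcal/mol computed in the conductor-like model of toluene, and that leaves 1.4 kcal/mol, inside the margin; the barrier in the gas phase, left as it is, lies 3.8 kcal/mol from the value computed in the conductor-like model of toluene. This step's gas-phase barrier is better taken from ωB97M-V/def2-TZVP, which on the same geometries gives 12.0 kcal/mol.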